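In `[CH2:7]=[N+:2]=[N-:9]` the terminal carbon C7 bears two hydrogens, and the central nitrogen N2, with its formal positive charge, links C7 to N9, which carries the formal negative charge. In `CC[CH:4]=[S:3]` the thiocarbonyl carbon C4 bears one hydrogen and an ethyl group, and S3 is bonded to C4 alone. The product side shows one molecule, `CC[C@H:4]1[N:9]=[N:2][CH2:7][S:3]1`.

The step drawn here, read from left to right, is a 1,3-dipolar cycloaddition of a diazo compound to a thiocarbonyl group.

Two bonds form, C7-S3 and N9-C4, and they join the two ends of the diazo unit to the two atoms of the thiocarbonyl group. C7-N2 drops to a single bond, and S3-C4 drops to a single bond. The product is a ring of five atoms, running C4, N9, N2, C7, S3. In this ring N2 and N9 are joined by a double bond, and neither nitrogen bears a formal charge. C7 is a methylene carbon between N2 and S3. C4 bears hydrogen, the ethyl group, N9 and S3, and is drawn as a stereocentre.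

Both levels are run on one set of geometries, from B3LYP-D3(BJ)/def2-SVP; electronic energies in the gas phase are used throughout; each reaction energy is taken between the separate, relaxed molecules of the two sides. From B3LYP-D3(BJ)/def2-SVP to B3LYP-D3(BJ)/def2-TZVP this step's reaction energy goes from -33.9 kcal/mol to -31.1 kcal/mol; that is a shift of +2.8 kcal/mol. Over 71 counted steps of this class, the shift has its median at +3.5 kcal/mol; +2.7 kcal/mol to +4.6 kcal/mol holds eight of ten; this step, one of those counted, lies inside that span. With a further step of this class in hand, add 3.5 kcal/mol to its reaction energy at B3LYP-D3(BJ)/def2-SVP to estimate the one at B3LYP-D3(BJ)/def2-TZVP; the margin is 1.1 kcal/mol, as far as that span reaches from the median; what the margin covers is the shift's spread among the counted steps, not the error of either level. Applied to this step, the rule turns -33.9 kcal/mol into -30.4 kcal/mol (plus 3.5 kcal/mol), where B3LYP-D3(BJ)/def2-TZVP gives -31.1 kcal/mol, 0.7 kcal/mol away, inside the margin.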